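`[H]/N=[N:6]\[C:7](O)(/C(N)=N\[H])[O:8][CH3:4]`

Three bonds have to be made or broken, C4-N6, C4-O8 and N6-C7, in the reaction `[H]/N=[N:6]\[C:7](O)(/C(N)=N\[H])[O:8][CH3:4]>>[H]/N=[N:6]/[CH3:4].[H]/N=C(/N)[C:7](O)=[O:8]`. The bonds that change in this step: a carbon-nitrogen bond forms, a carbon-nitrogen bond breaks, a carbon-oxygen bond breaks and a carbon-oxygen single bond becomes a double bond; the members of its class, steps that start from one molecule, drawn from two public data sets and recomputed here, share this pattern. Membership goes by the changing bonds and by which of them share an atom, not by what else the molecule bears; the largest member has 10 non-hydrogen atoms.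

The reactant, `[H]/N=[N:6]\[C:7](O)([O:8][CH3:4])/C(N)=N\[H]`, is built round one carbon, C7, which carries four single bonds to four different groups. These are a hydroxyl group, the methoxy oxygen O8, the diazene nitrogen N6 and the central carbon of an amidine unit, which bears an amino group and an imine nitrogen with its hydrogen. O8 links C7 to the methyl carbon C4, which has three hydrogens. N6 has no hydrogen and is double-bonded to another nitrogen, which carries one. C4-O8 breaks and C4-N6 forms, placing the methyl group on N6 in methyldiazene, `[H]/N=[N:6]/[CH3:4]`. N6-C7 breaks, which parts the molecule in two, and C7-O8 rises to a double bond. In `[H]/N=C(/N)[C:7](=[O:8])O`, C7 is the carbon of a carboxylic acid, with O8 as its carbonyl oxygen beside the hydroxyl group and the amidine carbon. C4, N6, C7 and O8 are the reacting atoms, and at the saddle point they form a ring of four atoms.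

Electronic energies in the gas phase, barriers from the minimum at the reactant end of the path; both levels on geometries from B3LYP-D3(BJ)/def2-SVP. This step's barrier reads 53.3 kcal/mol at B3LYP-D3(BJ)/def2-SVP and 58.2 kcal/mol at ωB97M-V/def2-TZVP, a move by +4.9 kcal/mol. Of its class 128 steps are computed alike: for them that move has a median of +1.0 kcal/mol, and eight of ten lie between -1.4 kcal/mol and +4.9 kcal/mol: this step lies at the upper edge of that span. The class's median move, +1.0 kcal/mol, is smaller than the allowance, so it is the allowance that counts; the barrier at ωB97M-V/def2-TZVP of a next step computed alike is estimated by its barrier at B3LYP-D3(BJ)/def2-SVP with the class's median added, give or take 3.9 kcal/mol: it held in eight of ten or more of these steps. Taken as it is, this step's barrier at B3LYP-D3(BJ)/def2-SVP misses the one at ωB97M-V/def2-TZVP by 4.9 kcal/mol; adding the median gives 54.3 kcal/mol and leaves 3.9 kcal/mol: within the allowance. The 128 steps counted include this step.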